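The question is this: for the step `C[C:7](Br)=[CH2:3].FC(F)(F)c1cccc([C:1](=[O:6])[O:10][OH:5])c1>>C[C@@:7]1(Br)[CH2:3][O:5]1.FC(F)(F)c1cccc([C:1]([OH:6])=[O:10])c1`, how high is the barrier, how long are the changing bonds at the transition state, and what does that transition state look like?

At first sight the forecaster reasoned that the bromine on C7 would withdraw electron density from the double bond and make the alkene a weaker nucleophile. That effect was expected to raise the barrier. The methyl group on C7 should partly compensate by donating electron density. On the peracid side, the trifluoromethyl group should pull electron density from the peroxide and make O5 a better electrophile. The forecaster reasoned that this pull would also make the departing group a better leaving group, which should lower the barrier. The forecaster concluded that the balance of these effects would leave the barrier somewhat above that of a plain terminal alkene with the same oxidant.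

The oxygen was expected to approach the two carbons unevenly. The forecaster reasoned that positive charge in the transition state would sit better on the substituted carbon C7, so O5 should lie closer to C3 and farther from C7. O5-O10 should be stretched well beyond its equilibrium length and should still be intact at the transition state. The forecaster concluded that partial bonds to the carbons and incomplete peroxide cleavage would make the transition state central.

As drawn, from left to right, this step is an epoxidation of an alkene by a peracid (the Prilezhaev reaction).

Partner A is `[CH2:3]=[C:7](C)Br`, which bears C3 and C7, and partner B is `[O:6]=[C:1]([O:10][OH:5])c1cccc(C(F)(F)F)c1`, which bears C1, H5, O5, O6 and O10. Read from the drawing, O5 leaves the peroxide unit of partner B and ends up bonded to both alkene carbons. The bonds C3-O5 and C7-O5 form. H5 moves from O5 to O6, and this means that H5-O6 forms and O5-H5 breaks. O5-O10 breaks as well. That makes three bonds formed and two broken. C3-C7 drops to a single bond. In the departing acid, O10-C1 rises to a double bond and C1-O6 drops to a single bond, and the oxygen once doubly bonded to C1 ends up carrying the hydrogen. The products are `C[C@@]1(Br)CO1`, a three-membered ring of two carbons and one oxygen that keeps the bromine and the methyl group on one carbon, and `O=C(O)c1cccc(C(F)(F)F)c1`, the carboxylic acid, whose trifluoromethyl-bearing ring stays as drawn.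

The path has a single stage, and its saddle point has a single imaginary frequency of 464i cm-1. Begin with the two carbons that receive O5: the optimised structure has C3-O5 measuring 1.93 Å at the transition state and C7-O5 measuring 2.24 Å. The forecast of 2.25 Å for C7-O5 came out 0.01 Å too long, which counts as a hit.

The peroxide link is the next bond to examine. The calculation starts from O5-O10 measuring 1.42 Å at the reactant end of the path and arrives at O5-O10 measuring 1.85 Å at the transition state. The forecast of 1.85 Å for O5-O10 came out exactly right, which counts as a hit.

For the migrating hydrogen, the saddle point pairs O5-H5 measuring 1.01 Å with H5-O6 measuring 1.63 Å.

The energies come next, and unless something else is named, an energy here is an electronic energy at ωB97X-D/def2-TZVP on geometries from B3LYP-D3(BJ)/def2-SVP in the gas phase and a barrier is counted from the separated molecules. For the step as a whole, the calculation has a reaction energy that comes to -52.2 kcal/mol in electronic energy between the separate, relaxed molecules of the two sides at ωB97X-D/def2-TZVP//B3LYP-D3(BJ)/def2-SVP in the gas phase. For the split into distortion and interaction, the 2.3 kcal/mol of electronic energy to distort partner A, the 28.3 kcal/mol of electronic energy to distort partner B and the electronic interaction energy of -17.7 kcal/mol between them add up to the barrier of 12.9 kcal/mol in electronic energy above the separated molecules at B3LYP-D3(BJ)/def2-SVP in the gas phase. For the height that the question asks about, the calculation gives a barrier of 24.2 kcal/mol in electronic energy above the separated molecules at ωB97X-D/def2-TZVP//B3LYP-D3(BJ)/def2-SVP in the gas phase. The blind forecast of 18.0 kcal/mol for the barrier in electronic energy above the separated molecules at ωB97X-D/def2-TZVP//B3LYP-D3(BJ)/def2-SVP in the gas phase came out 6.2 kcal/mol too low.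

Which way does electron density run between the partners? The calculation places the HOMO of partner A at -6.9 eV at B3LYP-D3(BJ)/def2-SVP and the LUMO of partner B at -2.3 eV at B3LYP-D3(BJ)/def2-SVP. The gap from the HOMO of partner A to the LUMO of partner B at B3LYP-D3(BJ)/def2-SVP, 4.6 eV, is smaller than the gap from the HOMO of partner B to the LUMO of partner A at B3LYP-D3(BJ)/def2-SVP, 7.7 eV. The charges are IAO charges and the bond orders are of Wiberg's kind, in the IAO basis, at B3LYP-D3(BJ)/def2-SVP. Counted that way, partner A has given up 0.35 e of charge at the transition state, and partner B has taken up 0.35 e of charge at the transition state.

How far has each bond come at the saddle point? For the bonds to the alkene carbons, the bond order of C7-O5 at the transition state, 0.22, is smaller than that of C3-O5, 0.40. C3-O5 has covered 44% of the way to its product bond order at the transition state, and C7-O5 has covered 23% of the way to its product bond order. O5-O10 has covered 50% of the way to its product bond order. On the hydrogen, H5-O6 has covered 11% of the way to its product bond order, and O5-H5 has covered 10% of the way to its product bond order. Along the path H5-O6 and O5-H5 change together. Along the path O5-O10 changes before O5-H5. The several forming and breaking bonds have made 28% of their change in bond order on average at the transition state, and the structure has a synchronicity of 0.64 at the transition state. The blind forecast that the transition state would be central does not hold: this is an early transition state.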